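The bonds to be made and broken are named by the atom labels of the reaction `C[CH:3]=[N+:8]=[N-:6].COC[C:7]#[N:9]>>COC[C:7]1=[N:9][N:6]=[N:8][C@H:3]1C`. The step drawn here, read from left to right, is a 1,3-dipolar cycloaddition of a diazo compound to a nitrile.

The left-hand molecule `C[CH:3]=[N+:8]=[N-:6]` is diazoethane. Its three reacting atoms run in a chain from C3 through N8 to N6. C3 bears one hydrogen and one methyl group and is joined by a double bond to N8, which carries a formal positive charge. N8 is joined by a double bond to the terminal N6, which carries a formal negative charge. The partner `COC[C:7]#[N:9]` is methoxyacetonitrile. Its cyano group is the triple bond between C7 and N9. C7 bears a methylene group, and that methylene carries the methoxy group, which stands outside the reacting atoms. N9 is the terminal atom of the molecule and bears no substituent.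

Two bonds form: C3-C7, which joins the two carbons, and N6-N9, which joins the terminal nitrogens of the two molecules. The drawn structures show no bond lost altogether. C3-N8 drops to a single bond, and C7-N9 drops to a double bond. N8-N6 is drawn as a double bond on both sides of the arrow. The product `COC[C:7]1=[N:9][N:6]=[N:8][C@H:3]1C` contains a five-membered ring of two carbons and three nitrogens. C3 is a drawn stereocentre that bears its hydrogen and its methyl group, C7 bears the methoxymethyl group, and N8 and N6 are neutral as drawn.

Counted from the separated molecules: electronic energies, gas phase, geometries from B3LYP-D3(BJ)/def2-SVP throughout. The barrier of this step: 11.6 kcal/mol at B3LYP-D3(BJ)/def2-SVP; 14.6 kcal/mol at B3LYP-D3(BJ)/def2-TZVP; the move, +3.0 kcal/mol. Eight of ten of the 44 steps of its class computed alike show a move between +2.3 kcal/mol and +5.6 kcal/mol, with a median of +3.0 kcal/mol: this step lies inside that span. The barrier at B3LYP-D3(BJ)/def2-SVP with the class's median added came within 2.6 kcal/mol of the barrier at B3LYP-D3(BJ)/def2-TZVP in eight of ten or more of these steps: allow for as much on a next step of the class. On this step itself 11.6 kcal/mol with the median added gives 14.6 kcal/mol, 0.0 kcal/mol from the 14.6 kcal/mol at B3LYP-D3(BJ)/def2-TZVP: within that allowance; with nothing added the two barriers lie 3.0 kcal/mol apart; this step is itself among the 44 steps counted.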